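`[CH:9]#[N+:3][NH-:5].Fc1c(F)c(F)c([C:1]#[CH:4])c(F)c1F>>Fc1c(F)c(F)c(-[c:1]2[nH:5][n:3][cH:9][cH:4]2)c(F)c1F`

`[CH:9]#[N+:3][NH-:5].Brc1ccc([C:1]#[CH:4])cc1>>Brc1ccc(-[c:1]2[nH:5][n:3][cH:9][cH:4]2)cc1`

Read from left to right, both reactions drawn here are of one class: each is a 1,3-dipolar cycloaddition of a nitrile imine to an alkyne.

The one change between the two drawings is the aryl group on C1: the pentafluorophenyl member carries a benzene ring with fluorine on all five free positions, and the 4-bromophenyl member carries a benzene ring with one bromine opposite the alkyne and hydrogen on the other four positions. Everything else is common to both. One partner in each case is the same small nitrile imine, a three-atom chain: C9, bearing a hydrogen, is triply bonded to N3, which has a formal positive charge, and N3 is joined to N5, which bears a hydrogen and a formal negative charge. The other partner is a terminal alkyne, with C1 triply bonded to C4 and a hydrogen on C4. Two new bonds form in each reaction: C9-C4 joins one end of the chain to the terminal alkyne carbon, and N5-C1 joins the other end to the carbon that holds the aryl group. No bond is drawn as breaking; C9-N3, N3-N5 and C4-C1 all remain as bonds of the new ring. The changed group therefore sits directly on C1, an atom that takes on a new bond. Each product is a pyrazole, a ring of five atoms running N5, N3, C9, C4, C1, with the hydrogen still on N5 and the aryl group on C1 beside it.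

One set of geometries, from B3LYP-D3(BJ)/def2-SVP, serves both levels; for either member a barrier is the height above the separated molecules; at 1.0 kcal/mol or less a gap counts as too close to call; electronic energy and the gas phase apply to every barrier here. The pentafluorophenyl member comes to a barrier of 3.7 kcal/mol at B3LYP-D3(BJ)/def2-SVP, the 4-bromophenyl member to one of 5.3 kcal/mol, a gap of 1.6 kcal/mol with the pentafluorophenyl member as the lower. At ωB97M-V/def2-TZVP the calculation gives 7.4 kcal/mol for the pentafluorophenyl member and 8.6 kcal/mol for the 4-bromophenyl member; the gap is 1.2 kcal/mol, and the lower barrier is the pentafluorophenyl member's. The pentafluorophenyl member's barrier moves by +3.7 kcal/mol from B3LYP-D3(BJ)/def2-SVP to ωB97M-V/def2-TZVP, the 4-bromophenyl member's by +3.3 kcal/mol; with its sign, as the 4-bromophenyl member's barrier less the pentafluorophenyl member's, the gap reads +1.6 kcal/mol and then +1.2 kcal/mol: a move of 0.4 kcal/mol. With 83 pairs of 97 reactions of this class counted, a gap moves by 0.2 kcal/mol in the median where a barrier moves by 3.4 kcal/mol (sizes alone), and by 0.8 kcal/mol or less in eight pairs of ten; 36 of the pairs have a gap that is called at B3LYP-D3(BJ)/def2-SVP: at ωB97M-V/def2-TZVP the order is kept in 30 of these, turned round in none and too close to call in 6; this pair is one of those counted. As for a further pair of this class, the gap at ωB97M-V/def2-TZVP is estimated as the gap at B3LYP-D3(BJ)/def2-SVP, plus or minus 0.8 kcal/mol in eight cases of ten; the barriers themselves move at least twice as far: 3.4 kcal/mol in the median against 0.2 kcal/mol; these numbers leave aside how near either level comes to the truth. With 0.4 kcal/mol, the move of this pair's gap lies within the allowance of 0.8 kcal/mol; the pentafluorophenyl member has the lower barrier at B3LYP-D3(BJ)/def2-SVP and at ωB97M-V/def2-TZVP alike: the order holds.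

How often such an estimate holds was counted on some computed cases of the class; for further cases it may hold less often.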